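Start with what the drawing shows. In `CCOC(=O)[C@:1](C)([CH2:6][CH:4]=[CH2:8])[CH:5]=[CH2:3]` the carbon C1 carries four carbon groups: a methyl group, the ethyl ester group, a vinyl group made of C5 and C3, and an allyl group made of C6, C4 and C8. C3 and C8 are both unsubstituted methylene ends of double bonds. The product is `CCOC(=O)/[C:1](C)=[CH:5]/[CH2:3][CH2:8][CH:4]=[CH2:6]`. To get there, C6-C1 breaks and C8-C3 forms. C1-C5 rises to a double bond and C4-C6 rises to a double bond, while C5-C3 drops to a single bond and C8-C4 drops to a single bond. In the product C1 is a trigonal carbon, and its double bond stands next to the ester carbonyl. The reacting atoms form a ring of six atoms at the transition state, in the chair shape, with the ester s-cis.

What would one expect from these drawings alone? The forecaster reasoned that the step should run strongly toward the product, since C1 would give up one of its four carbon neighbours and its double bond would become conjugated with the carbonyl. From that it expected an early transition state, and it expected a barrier below that of a plain diene of this kind. On timing, the forecaster argued that stretching C6-C1 would put radical or allylic character on C1, which the carbonyl should stabilise. It therefore expected this bond to change before C8-C3, whose two end carbons would get no such help. The forecaster still pictured one passage over a single saddle point, and it expected no intermediate on the way.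

Now the calculation. Two conventions come first: energies are given in electronic energy at B3LYP-D3(BJ)/def2-SVP in the gas phase, unless something else is named, and a barrier is counted from the minimum at the reactant end of the path. Also, by bond order is meant the Wiberg bond order in the IAO basis, by charge the IAO charge.

The place to look is the middle of the path, where both sigma bonds of the six-atom ring are partial: at 50% of the stretch of the path in which the bonds change the electronic energy at B3LYP-D3(BJ)/def2-SVP in the gas phase is 25.5 kcal/mol above the minimum at the reactant end of the path, with C8-C3 at 2.23 Å (bond order 0.36), C6-C1 at 2.15 Å (0.42). As to where the top of the hill lies, the transition state comes at 51% of the stretch of the path in which the bonds change. The climb itself comes out as a 25.6 kcal/mol barrier in electronic energy above the minimum at the reactant end of the path at B3LYP-D3(BJ)/def2-SVP in the gas phase. A single-point energy on the same geometries gives a 33.5 kcal/mol barrier in electronic energy above the minimum at the reactant end of the path at ωB97M-V/def2-TZVP//B3LYP-D3(BJ)/def2-SVP in the gas phase.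

Past the top, the thing to watch is how the two methylene ends stand to each other and how C6 stands to C1: at 76% of the stretch of the path in which the bonds change the electronic energy at B3LYP-D3(BJ)/def2-SVP in the gas phase is 17.9 kcal/mol above the minimum at the reactant end of the path, with C8-C3 at 1.92 Å (bond order 0.73), C6-C1 at 2.40 Å (0.15).

That leaves the four questions put to the structures at the start. On the height of the hill, the blind forecast of 27.0 kcal/mol for the barrier in electronic energy above the minimum at the reactant end of the path at B3LYP-D3(BJ)/def2-SVP in the gas phase was 1.4 kcal/mol too high, which counts as a hit. The blind forecast that the transition state would be early does not hold: judged by how far the bond changes have come, the transition state is central. For the timing of the two sigma bonds there are two markers: C6-C1 reaches half of its change at 46% of the stretch of the path in which the bonds change, and C8-C3 reaches half of its change at 58% of that stretch. Now the sequence: the blind forecast that C6-C1 would change before C8-C3 along the path has the numbers leaning in its favour: they put C6-C1 ahead, though not by enough on every measure for a firm call. As for the overall form of the path, the forecast that the path would run in one stage holds: along the path the bonds change in one stage.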